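Notes to self. Groups at the reacting atoms, from the drawing: `COC(OC)/[N:4]=[C:5](\C)[N:8]=[N+:1]=[N-:6]>>COC(OC)[n:4]1[c:5](C)[n:8][n:1][n:6]1`. N4 carries the dimethoxymethyl group. C5 carries a methyl group and is also joined to N8, the near end of the azide chain N8, N1, N6. On the right N4, C5, N8, N1 and N6 stand in one ring. N4-N6 forms and closes that ring, and nothing is drawn as breaking.

The step drawn here, read from left to right, is an azide-tetrazole ring closure.

The forecaster reasoned that N4 would use its lone pair to attack N6. It reasoned that the drawn geometry already put that lone pair on the azide side and that only a rotation about C5-N8 would be needed. The forecaster thought the dimethoxymethyl group should dampen N4 as a nucleophile and nudge the barrier up a little, while the methyl on C5 should help a bit. It concluded that the closure should be facile. The forecaster expected the closed form to lie clearly below the open one. It reasoned that a new nitrogen-nitrogen bond and ring delocalization should pay for the lost azide pi bonds. It also judged that the dimethoxymethyl group should not strongly alter the electronic energy.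

Now to one saddle point and its several barriers. What follows is electronic energy at ωB97M-V/def2-TZVP on geometries from B3LYP-D3(BJ)/def2-SVP in the gas phase wherever nothing else is named, with each barrier counted from the reactant at its lowest located minimum. The closure has a barrier of 15.1 kcal/mol in electronic energy above the reactant at its lowest located minimum at ωB97M-V/def2-TZVP//B3LYP-D3(BJ)/def2-SVP in the gas phase. The blind forecast of 17.0 kcal/mol for the barrier in electronic energy above the reactant at its lowest located minimum at ωB97M-V/def2-TZVP//B3LYP-D3(BJ)/def2-SVP in the gas phase came out 1.9 kcal/mol too high, which counts as a hit.

Zero-point energy is the next term, and the step has a barrier of 14.7 kcal/mol in electronic energy with zero-point energy above the reactant at its lowest located minimum at ωB97M-V/def2-TZVP//B3LYP-D3(BJ)/def2-SVP in the gas phase. Enthalpy comes next, with a barrier of 14.2 kcal/mol in enthalpy above the reactant at its lowest located minimum at ωB97M-V/def2-TZVP//B3LYP-D3(BJ)/def2-SVP in the gas phase. Free energy brings a barrier of 15.3 kcal/mol in free energy (harmonic, 1 atm) above the reactant at its lowest located minimum at ωB97M-V/def2-TZVP//B3LYP-D3(BJ)/def2-SVP in the gas phase.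

Grimme's treatment of low modes gives each vibration an entropy between that of a harmonic oscillator and that of a free rotor, closer to the rotor the softer the vibration, while zero-point energy and enthalpy stay harmonic. With that treatment the step has a barrier of 15.3 kcal/mol in free energy (low modes after Grimme, 1 atm) above the reactant at its lowest located minimum at ωB97M-V/def2-TZVP//B3LYP-D3(BJ)/def2-SVP in the gas phase.

The standard state is the remaining switch. The harmonic route gives a barrier of 15.3 kcal/mol in free energy (harmonic, 1 M) above the reactant at its lowest located minimum at ωB97M-V/def2-TZVP//B3LYP-D3(BJ)/def2-SVP in the gas phase. The low-mode route gives a barrier of 15.3 kcal/mol in free energy (low modes after Grimme, 1 M) above the reactant at its lowest located minimum at ωB97M-V/def2-TZVP//B3LYP-D3(BJ)/def2-SVP in the gas phase.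

Where does the step lead? The path ends with a reaction energy of -17.9 kcal/mol in electronic energy between the minima at the two ends of the path at ωB97M-V/def2-TZVP//B3LYP-D3(BJ)/def2-SVP in the gas phase. The same path also has a reaction energy of -12.4 kcal/mol in electronic energy between the minima at the two ends of the path at B3LYP-D3(BJ)/def2-SVP in the gas phase. The two sides show a reaction energy of -19.5 kcal/mol in electronic energy between the separate, relaxed molecules of the two sides at ωB97M-V/def2-TZVP//B3LYP-D3(BJ)/def2-SVP in the gas phase. The blind forecast of -20.0 kcal/mol for the reaction energy in electronic energy between the separate, relaxed molecules of the two sides at ωB97M-V/def2-TZVP//B3LYP-D3(BJ)/def2-SVP in the gas phase came out 0.5 kcal/mol too low, which counts as a hit.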